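What sits on and beside the reacting atoms of `COC(=O)[C@:6]12C[C@H](c3ccoc3)[C@H:7]([CH:2]=[CH:3]1)[O:5][C:4]2=O>>COC(=O)[C:6]1=[CH:3][CH:2]=[CH:7][C@@H](c2ccoc2)C1.O=[C:4]=[O:5]`? C6 is a quaternary bridgehead carbon: it carries the methyl ester group and is bonded to C3, to C4 and to an unlabelled methylene carbon. C7, the other bridgehead, carries one hydrogen and is bonded to C2, to O5 and to an unlabelled methine carbon. That methine carbon bears the furan ring, which therefore stands one atom away from C7. The methylene carbon lies between the methine carbon and C6.

How are the two bridgeheads joined? Three bridges of two atoms each run between C6 and C7. One is the alkene bridge of C3 and C2, each with one hydrogen. One is the lactone bridge of C4 and O5, in which C4 also carries a carbonyl oxygen. The third is the saturated bridge of the methylene and methine carbons. The step drawn here, read from left to right, is a retro-Diels-Alder loss of carbon dioxide from the bicyclic adduct of a 2-pyrone and an alkene.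

Which bonds are lost, and what leaves? Two bonds break: C6-C4 and C7-O5. Both belong to the lactone bridge, which departs as `O=[C:4]=[O:5]`. The carbonyl oxygen on C4 stays there, and O5-C4 rises to a double bond.

What becomes of the carbon skeleton? C6-C3 rises to a double bond and C2-C7 rises to a double bond, while C3-C2 drops to a single bond. No pair of atoms that stood apart in the reactant is bonded in the products. The remaining product is `COC(=O)C1=CC=C[C@@H](c2ccoc2)C1`, a six-membered carbocycle containing a diene.

Where do the groups stand in that diene? The methyl ester group stands on C6, one end of the diene. C7, the other end, keeps its one hydrogen and is bonded to the methine carbon, which keeps its furan ring. The methylene carbon still links the methine carbon to C6. The ester group and the furan ring have no bond that changes as drawn.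

At B3LYP-D3(BJ)/def2-SVP in the gas phase: electronic energies, counted from the minimum at the reactant end of the path; a bond's progress is the share made of its change in Wiberg bond order between the path's two ends. This step's barrier is 28.9 kcal/mol and its reaction energy -14.2 kcal/mol. The saddle point in numbers: C6-C4 1.84 Å (bond order 0.54) and C7-O5 2.13 Å (bond order 0.29).

There the two breaking bonds have come 54% of their way on the mean; in its class, 246 steps computed alike, the median is 54% and eight of ten lie between 53% and 55%: this step lies at that median. Up to a reaction energy of -9.5 kcal/mol, their median, these steps make up the more downhill half, with saddle points at a median of 54%; the other half at 54%: within a point of each other: in this class the two halves do not part; this step is of the more downhill half. Three classes, computed alike and ordered by their median reaction energies, each with that median and, behind it, the median of how far the bonds have come at its saddle points: 73 steps of the kind a 1,5-electrocyclisation of a C-vinyl nitrile ylide: -42.9 kcal/mol, 25%; this step's own class, 246 steps: -9.5 kcal/mol, 54%; 354 steps of the kind a four-electron ring opening of a 1-azetine: -6.3 kcal/mol, 47%. Over the steps of this step's class the bond in C6-C4's place is the further along at the saddle point in 0 of every 100, the one in C7-O5's place in 100; in 0 the two are level or no call can be made; in this step C7-O5 is the further along. Eight of ten or more of the steps of this step's class keep within one point of its median; allow for as much on a next step of the class. With the geometries unchanged, a better level, ωB97M-V/def2-TZVP, gives this step a barrier of 36.0 kcal/mol and a reaction energy of -9.9 kcal/mol. At ωB97M-V/def2-TZVP the median reaction energy for the 1,5-electrocyclisation of a C-vinyl nitrile ylide would be about -51 kcal/mol in place of -42.9 kcal/mol.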